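`F/[CH:2]=[CH:7]/[CH2:9][Si:4](F)(F)F`

The bonds at stake are Si4-C2 and Si4-C9, in `F/[CH:2]=[CH:7]/[CH2:9][Si:4](F)(F)F>>F[C@H:2]([CH:7]=[CH2:9])[Si:4](F)(F)F`. Si4-C2 forms and Si4-C9 breaks. The step drawn here, read from left to right, is a 1,3-silyl shift of an allylsilane.

Note to self: go through the structures atom by atom. The reactant is `F/[CH:2]=[CH:7]/[CH2:9][Si:4](F)(F)F`. Its three carbons make an open chain, C2, C7, C9, with C7 in the middle and the double bond between C2 and C7. C2 carries one fluorine and one hydrogen. C7 carries one hydrogen and no other group. C9 carries two hydrogens and the silicon. The fluorine on C2 and the carbon C9 are drawn trans across the double bond. Si4 carries three fluorines, so the silicon group here is a trifluorosilyl group.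

The product is `[CH2:9]=[CH:7][C@@H:2](F)[Si:4](F)(F)F`. The same three carbons are still in a chain, but the silicon now stands on the other end of it. C2 is a saturated carbon with four different substituents: fluorine, hydrogen, Si4 and C7. The product is drawn with a defined configuration at this carbon. C7 and C9 now make up a vinyl group, and C9 is a methylene end with nothing on it but its two hydrogens.

Between the carbons, C9-C7 rises to a double bond and C7-C2 drops to a single bond. So the count is one bond formed, one bond broken and two carbon-carbon bonds changing order, all in the same step.

Everything else on the drawing stays put. The three fluorines stay on Si4, and the silicon has four single bonds on both sides of the arrow: three to fluorine, one to carbon. Its carbon partner is all that differs, C9 on the left and C2 on the right. The fluorine and the hydrogen stay on C2. Of the two carbons that Si4 is bonded to in this step, C2 is the one that bears a fluorine.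

How far a bond has come means the share that it has made of its change in Wiberg bond order between the path's two ends; energies are electronic, at B3LYP-D3(BJ)/def2-SVP, in the gas phase, counted from the minimum at the reactant end of the path. 53.6 kcal/mol is the barrier, +9.3 kcal/mol the reaction energy. The saddle point has Si4-C2 at 2.14 Å (bond order 0.36) and Si4-C9 at 2.19 Å (bond order 0.33). At the saddle point the two forming and breaking bonds have come 53% of their way on the mean; its class, 151 steps computed alike, has a median of 51%, with eight of ten from 49% to 53%: this step lies at the upper edge of that span, within a point of its end. Of these steps the half with a reaction energy of +4.1 kcal/mol or under has its saddle points at a median of 51%, the other half at 52%: within a point of each other: in this class the two halves do not part; this step is of the more uphill half. From class to class: of the 159 classes computed alike, the third whose median reaction energies are the most downhill (-108.0 kcal/mol to -34.6 kcal/mol) has its classes' saddle points at a median of 26%, the middle third 39%, the third at the uphill end (-9.5 kcal/mol to +38.3 kcal/mol) 51%; this step's class, at +4.1 kcal/mol, is of the last third; for related steps textbooks know this direction, the more downhill the earlier the saddle point, as the Hammond postulate. In 0 of every 100 steps of this step's class the bond that stands in Si4-C2's place is further along at the saddle point than the one in Si4-C9's, in 98 the other way round; in 2 the two are level or no call can be made; for this step no call can be made. In this step's class the bonds have come within 2 points of the class's median in eight of ten or more of the steps: so much to allow for on a next step of the class.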